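`Clc1cccc(=[S:9])[nH:6]1.[OH2:1]`

Let us start at the board with the ring as drawn. The ring nitrogen N6 carries H6. One carbon next to N6 bears the chlorine, and the carbon on its other side carries S9 through a double bond. The second reactant is water, with O1 bearing H1. The whole step reads `Clc1cccc(=[S:9])[nH:6]1.[OH2:1]>>Clc1cccc([SH:9])[n:6]1.[OH2:1]`. Two bonds break, H6-N6 and O1-H1, and two form, H6-O1 and S9-H1. The water that leaves holds the former H6 on O1, and the ring now has the former H1 on S9 and no hydrogen on N6.

As drawn, from left to right, this step is a tautomerisation by a 1,3-proton shift over one relay molecule.

So what do we want to know? How high is the barrier? What number do we write when we change the kind of energy, and what when we change the level of theory? And where does the step end?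

We begin by fixing our terms: what follows is electronic energy at ωB97M-V/def2-TZVP on geometries from B3LYP-D3(BJ)/ma-def2-SVP (with p functions on hydrogen) in a conductor-like polarizable continuum model of water, with each barrier counted from the separated molecules, wherever nothing else is named; the geometries were optimised in that medium too. For the bare climb, the calculation finds a barrier of 8.4 kcal/mol in electronic energy above the separated molecules at ωB97M-V/def2-TZVP//B3LYP-D3(BJ)/ma-def2-SVP (with p functions on hydrogen) in a conductor-like polarizable continuum model of water.

Now we walk through the kinds of energy, one at a time. With zero-point energy, we write a barrier of 6.5 kcal/mol in electronic energy with zero-point energy above the separated molecules at ωB97M-V/def2-TZVP//B3LYP-D3(BJ)/ma-def2-SVP (with p functions on hydrogen) in a conductor-like polarizable continuum model of water. Enthalpy is next on the board, with a barrier of 5.2 kcal/mol in enthalpy above the separated molecules at ωB97M-V/def2-TZVP//B3LYP-D3(BJ)/ma-def2-SVP (with p functions on hydrogen) in a conductor-like polarizable continuum model of water. Then comes free energy in its harmonic form, where we have a barrier of 16.1 kcal/mol in free energy (harmonic, 1 atm) above the separated molecules at ωB97M-V/def2-TZVP//B3LYP-D3(BJ)/ma-def2-SVP (with p functions on hydrogen) in a conductor-like polarizable continuum model of water.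

The low modes deserve a word. The treatment after Grimme places the entropy of each vibration between that of a harmonic oscillator and that of a free rotor, closer to the rotor the softer the vibration, and it leaves zero-point energy and enthalpy harmonic. That treatment brings us to a barrier of 16.4 kcal/mol in free energy (low modes after Grimme, 1 atm) above the separated molecules at ωB97M-V/def2-TZVP//B3LYP-D3(BJ)/ma-def2-SVP (with p functions on hydrogen) in a conductor-like polarizable continuum model of water.

The standard state is our last choice of this sort. The harmonic treatment now carries a barrier of 14.2 kcal/mol in free energy (harmonic, 1 M) above the separated molecules at ωB97M-V/def2-TZVP//B3LYP-D3(BJ)/ma-def2-SVP (with p functions on hydrogen) in a conductor-like polarizable continuum model of water. With the low modes after Grimme, we arrive at a barrier of 14.5 kcal/mol in free energy (low modes after Grimme, 1 M) above the separated molecules at ωB97M-V/def2-TZVP//B3LYP-D3(BJ)/ma-def2-SVP (with p functions on hydrogen) in a conductor-like polarizable continuum model of water.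

Next we keep the structures and vary the level of theory.

One set of structures, the saddle point and the minima on both sides as optimised at B3LYP-D3(BJ)/ma-def2-SVP (with p functions on hydrogen), gives a barrier in electronic energy above the separated molecules in a conductor-like polarizable continuum model of water of 7.0 kcal/mol at B3LYP-D3(BJ)/ma-def2-SVP (with p functions on hydrogen), 8.2 kcal/mol at M06-2X/def2-TZVP, 5.7 kcal/mol at PBE0-D3(BJ)/def2-TZVP and 8.4 kcal/mol at ωB97M-V/def2-TZVP.

Now we go to where the step leads. This path has a 3.1 kcal/mol reaction energy in electronic energy between the minima at the two ends of the path at ωB97M-V/def2-TZVP//B3LYP-D3(BJ)/ma-def2-SVP (with p functions on hydrogen) in a conductor-like polarizable continuum model of water. The same path shows a 4.9 kcal/mol reaction energy in electronic energy between the minima at the two ends of the path at B3LYP-D3(BJ)/ma-def2-SVP (with p functions on hydrogen) in a conductor-like polarizable continuum model of water.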